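`C[S@:1](=[O:6])[S:3][CH2:8]c1ccc(Br)cc1`

The bonds H8-O6, H8-C8 and S3-S1 are the ones to be made or broken in `C[S@:1](=[O:6])[S:3][CH2:8]c1ccc(Br)cc1>>C[S:1][OH:6].Brc1ccc([CH:8]=[S:3])cc1`. As drawn, from left to right, this step is a syn elimination of a thiosulfinate over five centres, giving a thiocarbonyl compound and a sulfenic acid. The reactant `C[S@:1](=[O:6])[S:3][CH2:8]c1ccc(Br)cc1` is an open chain with two sulfur atoms joined to each other. S1 is a stereocentre and carries a methyl group, the doubly bonded oxygen O6 and the sulfur S3. S3 is singly bonded to S1 and to C8, a methylene carbon that bears H8, a second hydrogen and a para-bromophenyl ring. As drawn, O6 and H8 are four bonds apart, along the chain through S1, S3 and C8. At the saddle point these reacting atoms form a ring of five atoms. The H8-C8 and S3-S1 bonds break, and H8-O6 forms. S1-O6 drops to a single bond, and C8-S3 rises to a double bond. In the sulfenic acid `C[S:1][OH:6]`, O6 now bears the former H8, and S1 has lost its link to S3. In the thiocarbonyl compound `[S:3]=[CH:8]c1ccc(Br)cc1`, C8 now bears one hydrogen, and S3 is a terminal atom. One level throughout, B3LYP-D3(BJ)/def2-SVP, gas phase, geometries and harmonic frequencies included; in this class one molecule passes through the saddle point; each barrier is taken from the reactant at its lowest located minimum. The energy that vibrations keep at absolute zero, the zero-point energy, differs between starting point and saddle point: that difference is added to the electronic barrier. A correction of -3.6 kcal/mol leads from this step's barrier of 15.2 kcal/mol in electronic energy to 11.6 kcal/mol with zero-point energy. 96 steps counted for the class: a median correction of -3.5 kcal/mol, four in five between -3.9 kcal/mol and -3.3 kcal/mol; this step's correction lies inside that range. The rule to carry over: electronic barrier less 3.5 kcal/mol gives the barrier with zero-point energy, within 0.4 kcal/mol for at least four in five counted steps. Checked on this step itself: 11.7 kcal/mol from the rule, 11.6 kcal/mol from the calculation, a distance of 0.1 kcal/mol, inside the margin. A basis as small as def2-SVP describes oxidised sulfur poorly. This step's electronic barrier is better taken from ωB97M-V/def2-TZVP, which on the same geometries gives 26.0 kcal/mol.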